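Which bonds does this step break, and which molecules does it make, read from its structures? In `CC[C:11]1=[CH:2][C@H:1]2[CH2:5][CH2:4][C@@H:7]1[C:3](C#N)=[C:6]2C#N>>CC[c:11]1[cH:2][cH:1][c:6](C#N)[c:3](C#N)[cH:7]1.[CH2:5]=[CH2:4]`, the reacting bridgehead carbons C1 and C7 each carry one hydrogen and stand next to C6 and C3, each of which bears a cyano group; C7 is also bonded to C11, which bears the ethyl group, and C1 to C2, which bears one hydrogen. As drawn, from left to right, this step is a retro-Diels-Alder loss of an alkene from a bicyclooctadiene to an arene. The reactant `CC[C:11]1=[CH:2][C@H:1]2[CH2:5][CH2:4][C@@H:7]1[C:3](C#N)=[C:6]2C#N` is a bicyclic diene with eight ring carbons, and three bridges join C1 and C7: C2 and C11, linked by a double bond; C6 and C3, linked by a double bond; and the methylene carbons C5 and C4. The products are `CC[c:11]1[cH:2][cH:1][c:6](C#N)[c:3](C#N)[cH:7]1`, a benzene ring with neighbouring cyano groups on C6 and C3 and the ethyl group on C11, and ethene, `[CH2:5]=[CH2:4]`. Two bonds break, C1-C5 and C7-C4, and no new link between atoms appears. C4-C5 rises to a double bond. The carbons C1, C2, C11, C7, C3 and C6 make up the arene ring: C1-C2, C1-C6, C11-C7 and C7-C3, single in the reactant, gain double-bond character, and C2-C11 and C3-C6, double in the reactant, become ring bonds of the arene. The energies are electronic, in the gas phase; one set of geometries, optimised at B3LYP-D3(BJ)/def2-SVP, serves both levels; by reaction energy is meant the difference between the separate, relaxed molecules of the two sides. This step's reaction energy reads 4.2 kcal/mol at B3LYP-D3(BJ)/def2-SVP and -2.1 kcal/mol at B3LYP-D3(BJ)/def2-TZVP, a shift of -6.3 kcal/mol; so the reaction energy changes sign with the level. For this class (149 counted steps), the shift has a median of -6.1 kcal/mol, eight of ten from -6.6 kcal/mol to -5.8 kcal/mol; among those counted, this step lies inside that span. On a further step of the class, take 6.1 kcal/mol off the value at B3LYP-D3(BJ)/def2-SVP, and the result estimates that step's reaction energy at B3LYP-D3(BJ)/def2-TZVP, with a margin of 0.5 kcal/mol (how far that span reaches from its median); what the margin covers is the shift's spread among the counted steps, not the error of either level. Worked on this step, 4.2 kcal/mol less 6.1 kcal/mol makes -1.9 kcal/mol, against -2.1 kcal/mol at B3LYP-D3(BJ)/def2-TZVP; the two values lie 0.2 kcal/mol apart, inside the margin. With the geometries unchanged, a better level, ωB97M-V/def2-TZVP, gives this step a reaction energy of +6.8 kcal/mol. In electronic energy the step is therefore uphill, not downhill.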